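Look first at the groups on the reacting atoms in this step: `C[O:2][CH:7](O)[NH:1][CH3:8]>>[H]/[N:1]=[CH:7]\O.C[O:2][CH3:8]`. By its class are meant the steps of two public data sets, computed anew, that share its pattern of bonds formed, broken and changed in order between the same elements. What does `[CH3:8][NH:1][CH:7](O)[O:2]C` carry at its centre? C7 is a single carbon with four different partners: a hydrogen, a hydroxyl group, the oxygen O2 of a methoxy group, and the nitrogen N1. That makes three heteroatoms on one carbon. Next door, N1 carries a hydrogen and the methyl carbon C8. O2 carries a methyl group of its own, and that group stays on O2 throughout.

Which bonds must change? Compare the two sides atom by atom. C8 is bonded to N1 on the left and to O2 on the right: C8-N1 breaks and C8-O2 forms. O2 is bonded to C7 on the left and has lost that partner on the right: C7-O2 breaks. C7-N1 rises to a double bond. You can see that the methyl carbon C8 changes partner, from nitrogen to oxygen, while the methoxy oxygen leaves C7. The hydrogen on N1, the hydrogen on C7 and the hydroxyl group all stay where they are drawn.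

Which atoms take part? C7, N1, C8 and O2 are the reacting atoms, and at the saddle point they form a ring of four atoms.

What comes out? One molecule gives two. In `[H]/[N:1]=[CH:7]\O`, formimidic acid, the new feature is the double bond C7-N1, and N1 now has just one hydrogen as its other partner. In `C[O:2][CH3:8]`, dimethyl ether, the new bond C8-O2 gives O2 two methyl groups.

Electronic energies in the gas phase, barriers from the minimum at the reactant end of the path; both levels on geometries from B3LYP-D3(BJ)/def2-SVP. -3.6 kcal/mol: by so much this step's barrier moves from M06-2X/def2-TZVP, 99.0 kcal/mol, to ωB97M-V/def2-TZVP, 95.4 kcal/mol. That move has a median of -3.2 kcal/mol in its class (143 steps computed alike) and runs from -3.8 kcal/mol to -2.0 kcal/mol in eight of ten: this step lies inside that span. A next step of this class computed alike: its barrier at M06-2X/def2-TZVP plus the class's median, give or take 1.2 kcal/mol, is what to expect at ωB97M-V/def2-TZVP: it held in eight of ten or more of these steps. This step's own sum, 95.8 kcal/mol, misses its barrier at ωB97M-V/def2-TZVP by 0.4 kcal/mol: within the allowance; with nothing added the two barriers lie 3.6 kcal/mol apart; this step is one of the 143 steps counted.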